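I start where the forecaster started. It could see the structures and the bonds that change. It could see no energy, no length and no bond order from the calculation. So I lay out the same drawing and read it slowly.

The step as drawn: `C[Si](C)(C)[C:9]1=[CH:8][C@H:5](C)[C:6](=O)[O:1][CH2:4]1>>C[Si](C)(C)[C:9](/[CH:8]=[CH:5]\C)=[CH2:4].O=[C:6]=[O:1]`.

The step drawn here, read from left to right, is a retro-hetero-Diels-Alder loss of carbon dioxide from a 3,6-dihydro-2-pyranone to a diene.

I read the ring. It has six atoms: O1, C4, C9, C8, C5 and C6. O1 links C4 and C6. C4 is a methylene carbon. The ring double bond lies between C8 and C9. C9 carries the trimethylsilyl group. C5 carries a methyl group. C6 is the ester carbon, bonded to O1 and to a second oxygen.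

Now the changes. Two bonds break: C5-C6 and C4-O1. C6 leaves with both its oxygens as carbon dioxide, and O1-C6 rises to a double bond. C5-C8 rises to a double bond. C9-C4 rises to a double bond. C8-C9 drops to a single bond. The carbons C4, C9, C8 and C5 remain as the diene. That settles the drawing.

Now the forecaster's reasoning. The forecaster reasoned that C5-C6 was the weaker of the two breaking bonds. It expected the methyl group on C5 to help that cleavage. The forecaster expected both bonds to stretch past their normal lengths and expected C5-C6 to stretch the further. It argued that the new double bonds should still be only partly formed at that point. The forecaster concluded that the transition state should be central. The forecaster judged that the silyl and methyl groups would lower the barrier only slightly. The forecaster guessed one figure for the barrier and one length for each breaking bond.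

Now the calculation, one item at a time. The optimised saddle point has a single imaginary frequency of 564i cm-1.

I take C5-C6 now. The ring begins with a C5-C6 distance of 1.52 Å at the reactant end of the path. At the saddle point I find a C5-C6 distance of 1.80 Å at the transition state. The forecast of 2.28 Å for C5-C6 is 0.48 Å longer than the calculated value.

Then C4-O1. The ring begins with a C4-O1 distance of 1.43 Å at the reactant end of the path. The saddle point has a C4-O1 distance of 2.19 Å at the transition state. The forecast of 2.02 Å for C4-O1 is 0.17 Å shorter than the calculated value. The guess that C5-C6 would stretch the further does not hold: C4-O1 is the more stretched at the transition state.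

I look at the motion itself. C5-C6 makes up 67% of the stretching of the two breaking bonds in the imaginary mode. C4-O1 makes up 33% of the stretching of the two breaking bonds in the imaginary mode.

I want bond orders and charges now. Bond orders are Wiberg bond orders in the IAO basis and charges are IAO charges, at B3LYP-D3(BJ)/def2-SVP. For the two breaking bonds I read C5-C6 with a bond order of 0.58 at the transition state and C4-O1 with a bond order of 0.28. The remaining bonds of the step carry C5-C8 with a bond order of 1.28, C9-C4 with a bond order of 1.48 and O1-C6 with a bond order of 1.53. I add C8-C9 with a bond order of 1.41. C5-C6 stands at 39% of its change in bond order. C4-O1 stands at 70% of its change in bond order. On average the two breaking bonds stand at 55% of their change in bond order. The blind forecast that the transition state would be central holds: the saddle point is central.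

Now the sequence. Along the path the bonds change in one stage. At the transition state, C4-O1 is further along than C5-C6. The saddle point has a synchronicity of 0.72 at the transition state.

I check two atoms of the departing unit. I set O1 with a charge of -0.33 e at the reactant end of the path beside O1 with a charge of -0.43 e at the transition state. I set C6 with a charge of 0.51 e at the reactant end of the path beside C6 with a charge of 0.53 e at the transition state.

The energies remain. Unless something else is named, an energy here is a free energy (low modes after Grimme, 1 atm) at ωB97M-V/def2-TZVP on geometries from B3LYP-D3(BJ)/def2-SVP in the gas phase, and a barrier is counted from the reactant at its lowest located minimum. The whole step comes out with a -11.0 kcal/mol reaction energy in free energy (low modes after Grimme, 1 atm) between the separate, relaxed molecules of the two sides at ωB97M-V/def2-TZVP//B3LYP-D3(BJ)/def2-SVP in the gas phase. For the transition state the calculation gives a 48.4 kcal/mol barrier in free energy (low modes after Grimme, 1 atm) above the reactant at its lowest located minimum at ωB97M-V/def2-TZVP//B3LYP-D3(BJ)/def2-SVP in the gas phase. The blind forecast of 38.0 kcal/mol for the barrier in free energy (low modes after Grimme, 1 atm) above the reactant at its lowest located minimum at ωB97M-V/def2-TZVP//B3LYP-D3(BJ)/def2-SVP in the gas phase lies 10.4 kcal/mol under the calculated value.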